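`CCC(=O)[C:5]1=[CH:2][O:9][C:7]1(C)C>>CCC(=O)[C:5]([CH:2]=[O:9])=[C:7](C)C`

`CCC[C:5]1=[CH:2][O:9][C:7]1(C)C>>CCC[C:5]([CH:2]=[O:9])=[C:7](C)C`

The two reactions drawn here belong to one class: read from left to right, each is a four-electron ring opening of a 2H-oxete.

The four-membered ring stays the same in the propanoyl member and the propyl member: each reactant has a ring of three carbon atoms and one oxygen atom, with one carbon-carbon double bond inside it and two methyl groups on one ring carbon. The oxygen O9 links C2, which carries one hydrogen, to C7, which carries the two methyl groups, and C5 stands between C2 and C7. The drawn change is also shared by both members. O9-C7 breaks, and no new bond forms between separate atoms. O9-C2 rises to a double bond, C5-C7 rises to a double bond, and C2-C5 drops to a single bond. The one group that is changed stands on C5: a propanoyl group in the propanoyl member, with its carbonyl carbon bonded to C5, and a propyl group in the propyl member, with its methylene end bonded to C5. C5 is a reacting atom, an end of both C2-C5 and C5-C7. Each product is an open-chain aldehyde, with C2 and O9 as the aldehyde group on C5. The propanoyl member's product also holds a ketone carbonyl in the changed group.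

Both levels use one set of geometries, optimised at B3LYP-D3(BJ)/def2-SVP; the zero of both barriers is the reactant at its lowest located minimum; all barriers here are electronic energies in the gas phase; which barrier is the lower is said only for gaps over 1.0 kcal/mol. The propanoyl member's barrier stands at 19.7 kcal/mol and the propyl member's at 25.9 kcal/mol at B3LYP-D3(BJ)/def2-SVP; between the two lies a gap of 6.2 kcal/mol, the propanoyl member being the lower. At B3LYP-D3(BJ)/def2-TZVP one finds a barrier of 18.2 kcal/mol for the propanoyl member and of 24.0 kcal/mol for the propyl member: the two lie 5.8 kcal/mol apart, and the propanoyl member has the lower barrier. From B3LYP-D3(BJ)/def2-SVP to B3LYP-D3(BJ)/def2-TZVP the propanoyl member's barrier moves by -1.5 kcal/mol and the propyl member's by -1.9 kcal/mol; the gap, the propyl member's barrier less the propanoyl member's, goes from +6.2 kcal/mol to +5.8 kcal/mol: a move of 0.4 kcal/mol. Taking the counted pairs of the class together, 368 pairs of 264 reactions, the same change of level moves a barrier by 1.8 kcal/mol in the median and a pair's gap by 0.3 kcal/mol, sizes without sign; eight of ten gaps move by 0.6 kcal/mol or less; the order that is called at B3LYP-D3(BJ)/def2-SVP, in 296 pairs, stands at B3LYP-D3(BJ)/def2-TZVP in 291, is turned round in none and is too close to call in 5; this pair is one of those counted. For a further pair of this class, the estimate of the gap at B3LYP-D3(BJ)/def2-TZVP is the gap at B3LYP-D3(BJ)/def2-SVP, to within 0.6 kcal/mol in eight cases of ten; a single barrier is another matter: its median move, 1.8 kcal/mol, is at least twice the gap's, 0.3 kcal/mol; how true either level is lies outside these numbers. For this pair the gap's move is 0.4 kcal/mol: within the 0.6 kcal/mol that covers eight cases of ten; the pair's order holds: the propanoyl member has the lower barrier at B3LYP-D3(BJ)/def2-SVP and at B3LYP-D3(BJ)/def2-TZVP.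

How often such an estimate holds was counted on some computed cases of the class; for further cases it may hold less often.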